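The trimethylsiloxy member: `C=C(O[Si](C)(C)C)/[CH:5]=[CH:6]\[CH:8]=[CH:9]/[CH3:3]>>C=C(O[Si](C)(C)C)[CH2:5]/[CH:6]=[CH:8]\[CH:9]=[CH2:3]`. The 4-(trifluoromethyl)phenyl member: `C=C(c1ccc(C(F)(F)F)cc1)/[CH:5]=[CH:6]\[CH:8]=[CH:9]/[CH3:3]>>C=C(c1ccc(C(F)(F)F)cc1)[CH2:5]/[CH:6]=[CH:8]\[CH:9]=[CH2:3]`. Read from left to right, both reactions drawn here are of one class: each is a [1,5]-sigmatropic hydrogen shift.

Same in both reactions: an open seven-carbon chain with three double bonds, a triene, capped at one end by a methyl carbon, C3, and at the other by a methylene end. Along the chain from C3 come C9, C8, C6 and C5, then an unlabelled carbon that carries the methylene end and the substituent. C9-C8 and C6-C5 are double bonds in the reactants, both drawn cis. H3 is one of the three hydrogens on C3.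

The bond changes are shared by both members. H3-C5 forms and H3-C3 breaks. C3-C9 rises to a double bond, and C8-C6 rises to a double bond. C9-C8 drops to a single bond, and C6-C5 drops to a single bond.

The changed group sits on the unlabelled carbon, directly next to C5, the atom that receives H3. In the trimethylsiloxy member, the group is an oxygen joined to a silicon with three methyl groups. Reactant and product of this member are both silyl enol ethers. In the 4-(trifluoromethyl)phenyl member, the group is a benzene ring bound through one ring carbon, with a trifluoromethyl group at the ring position opposite that attachment.

Products: C3 is now a terminal methylene, and C5 is a chain methylene carrying the former H3. Each product has a diene running from C3 to C6, cis at C8-C6, linked through C5 to the alkene that carries the group.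

The numbers compared are electronic energies at B3LYP-D3(BJ)/def2-SVP; the two barriers have one kind of zero: the reactant at its lowest located minimum; gaps of 1.0 kcal/mol or less are left uncalled; the energies in both media rest on the geometries optimised in the gas phase. In the gas phase one finds a barrier of 39.5 kcal/mol for the trimethylsiloxy member and of 37.9 kcal/mol for the 4-(trifluoromethyl)phenyl member; between the two lies a gap of 1.6 kcal/mol, the 4-(trifluoromethyl)phenyl member being the lower. The trimethylsiloxy member comes to a barrier of 39.8 kcal/mol in a conductor-like polarizable continuum model of acetonitrile, the 4-(trifluoromethyl)phenyl member to one of 38.2 kcal/mol: the 4-(trifluoromethyl)phenyl member has the lower one, by 1.6 kcal/mol. Going from the gas phase to the conductor-like model of acetonitrile, the barrier of the trimethylsiloxy member moves by +0.3 kcal/mol, that of the 4-(trifluoromethyl)phenyl member by +0.3 kcal/mol: taken as the 4-(trifluoromethyl)phenyl member's barrier less the trimethylsiloxy member's, the gap is -1.6 kcal/mol before the change and after, no move to the tenth. For the 146 pairs counted in this class, which 105 reactions make up, a gap moves by 0.2 kcal/mol in the median where a barrier moves by 0.4 kcal/mol (sizes alone), and by 0.6 kcal/mol or less in eight pairs of ten; of the 58 pairs whose gap is called in the gas phase, the order is kept in the conductor-like model of acetonitrile by 53, turned round by none and too close to call for 5; this pair is one of those counted. For a further pair of this class, take the gap in the gas phase as the estimate of the gap in the conductor-like model of acetonitrile, usually to within 0.6 kcal/mol; a barrier by itself moves by 0.4 kcal/mol in the median, at least twice as far as a gap (0.2 kcal/mol); these numbers are on the change of medium alone, not on how true the continuum model is. Worked on this pair: a move of 0.0 kcal/mol, within the 0.6 kcal/mol that eight of ten keep; the 4-(trifluoromethyl)phenyl member has the lower barrier in the gas phase and in the conductor-like model of acetonitrile alike: the order holds.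

How often such an estimate holds was counted on some computed cases of the class; for further cases it may hold less often.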